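Look with me at which groups sit on and next to the reacting atoms of this reaction as drawn: `CC(=O)/[CH:4]=[N+:1](/C)[O-:8].C[C:3]#[C:2]C=O>>CC(=O)[C@@H:4]1[N:1](C)[O:8][C:3](C)=[C:2]1C=O`. The step drawn here, read from left to right, is a 1,3-dipolar cycloaddition of a nitrone to an alkyne. What do you have on the left? In the nitrone, C4 carries an acetyl group and one hydrogen and is double-bonded to N1; N1 carries a methyl group and O8, with a formal positive charge on N1 and a formal negative charge on O8. The alkyne has its triple bond between C2 and C3, with a formyl group on C2 and a methyl group on C3. What do you have on the right? You have one molecule, a five-membered ring of C4, N1, O8, C3 and C2. Which bonds are new? C4-C2 forms, joining the acetyl-bearing carbon to the formyl-bearing carbon, and O8-C3 forms, joining the oxygen to the methyl-bearing carbon. Which bonds are gone? You find no link between two atoms gone from the drawing: C4-N1 drops to a single bond, and C2-C3 drops to a double bond. What of the charges? The product, as you see it, has no formal charge on N1 or O8. And C4 now carries four different neighbours, and the product is drawn with one configuration there. A reaction energy is the difference between the separate, relaxed molecules of the two sides; the comparison is of electronic energies in the gas phase; the geometries come from B3LYP-D3(BJ)/def2-SVP and stay the same at both levels. This step's reaction energy is -54.4 kcal/mol at M06-2X/def2-TZVP and -57.6 kcal/mol at ωB97M-V/def2-TZVP; that is a shift of -3.2 kcal/mol. Over 416 counted steps of this class, the shift has its median at -2.8 kcal/mol; -3.7 kcal/mol to -1.9 kcal/mol holds eight of ten; this step, one of those counted, lies inside that span. On a further step of the class, take 2.8 kcal/mol off the value at M06-2X/def2-TZVP, and the result estimates that step's reaction energy at ωB97M-V/def2-TZVP; 0.9 kcal/mol is the margin, that span's farthest reach from its median; what the margin covers is the shift's spread among the counted steps, not the error of either level. On this step: -54.4 kcal/mol less 2.8 kcal/mol gives -57.2 kcal/mol; the value computed at ωB97M-V/def2-TZVP is -57.6 kcal/mol, a gap of 0.4 kcal/mol, inside the margin.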